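`FC(F)[CH2:3]/[CH:4]=[CH:11]\[CH:8]=[CH:10]/[CH:6]=[CH2:2]`

The bond H3-C2 has to form and the bond H3-C3 has to break: one hydrogen moves from C3, the carbon that carries the difluoromethyl group, to C2, the methylene end of the triene, as in `FC(F)[CH2:3]/[CH:4]=[CH:11]\[CH:8]=[CH:10]/[CH:6]=[CH2:2]>>FC(F)\[CH:3]=[CH:4]/[CH:11]=[CH:8]\[CH:10]=[CH:6]/[CH3:2]`. In the drawing the three double bonds shift with it. C3-C4, C11-C8 and C10-C6 each rise to a double bond. C4-C11, C8-C10 and C6-C2 each drop to a single bond. C2 thus ends as a methyl carbon, and C3 as a doubly bonded carbon beside the difluoromethyl group. The saddle point of this step and the minima on both sides were optimised at B3LYP-D3(BJ)/def2-SVP in gas phase; the other levels are single points on those structures. How high does the saddle point stand above the reactant, what energy separates the two sides, and how far do these numbers differ from one level to the next? Unless something else is named, an energy here is an electronic energy at B3LYP-D3(BJ)/def2-SVP in the gas phase, and a barrier is counted from the reactant at its lowest located minimum. The calculation gives a barrier in electronic energy above the reactant at its lowest located minimum at B3LYP-D3(BJ)/def2-SVP in the gas phase that comes to 23.5 kcal/mol. The step comes with a reaction energy of 1.0 kcal/mol in electronic energy between the separate, relaxed molecules of the two sides at B3LYP-D3(BJ)/def2-SVP in the gas phase.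

The next two levels keep the same functional and change the basis set. The first of them carries a barrier in electronic energy above the reactant at its lowest located minimum at B3LYP-D3(BJ)/6-31G(d)//B3LYP-D3(BJ)/def2-SVP in the gas phase that comes to 24.5 kcal/mol, alongside a reaction energy of 0.8 kcal/mol in electronic energy between the separate, relaxed molecules of the two sides at B3LYP-D3(BJ)/6-31G(d)//B3LYP-D3(BJ)/def2-SVP in the gas phase. Going from B3LYP-D3(BJ)/def2-SVP to B3LYP-D3(BJ)/6-31G(d)//B3LYP-D3(BJ)/def2-SVP, in electronic energy in the gas phase, raises the barrier, counted from the reactant at its lowest located minimum, by 1.1 kcal/mol. The second carries a barrier in electronic energy above the reactant at its lowest located minimum at B3LYP-D3(BJ)/def2-TZVP//B3LYP-D3(BJ)/def2-SVP in the gas phase that comes to 26.1 kcal/mol, alongside a reaction energy of 0.5 kcal/mol in electronic energy between the separate, relaxed molecules of the two sides at B3LYP-D3(BJ)/def2-TZVP//B3LYP-D3(BJ)/def2-SVP in the gas phase. Going from B3LYP-D3(BJ)/def2-SVP to B3LYP-D3(BJ)/def2-TZVP//B3LYP-D3(BJ)/def2-SVP, in electronic energy in the gas phase, raises the barrier, counted from the reactant at its lowest located minimum, by 2.6 kcal/mol.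

Two of the remaining levels hold the basis set of the optimisation and change the functional. One of these has a barrier in electronic energy above the reactant at its lowest located minimum at PBE0-D3(BJ)/def2-SVP//B3LYP-D3(BJ)/def2-SVP in the gas phase that comes to 22.0 kcal/mol, alongside a reaction energy of 1.0 kcal/mol in electronic energy between the separate, relaxed molecules of the two sides at PBE0-D3(BJ)/def2-SVP//B3LYP-D3(BJ)/def2-SVP in the gas phase. Going from B3LYP-D3(BJ)/def2-SVP to PBE0-D3(BJ)/def2-SVP//B3LYP-D3(BJ)/def2-SVP, in electronic energy in the gas phase, lowers the barrier, counted from the reactant at its lowest located minimum, by 1.5 kcal/mol. The other has a barrier in electronic energy above the reactant at its lowest located minimum at ωB97X-D/def2-SVP//B3LYP-D3(BJ)/def2-SVP in the gas phase that comes to 25.5 kcal/mol, alongside a reaction energy of 1.3 kcal/mol in electronic energy between the separate, relaxed molecules of the two sides at ωB97X-D/def2-SVP//B3LYP-D3(BJ)/def2-SVP in the gas phase. Going from B3LYP-D3(BJ)/def2-SVP to ωB97X-D/def2-SVP//B3LYP-D3(BJ)/def2-SVP, in electronic energy in the gas phase, raises the barrier, counted from the reactant at its lowest located minimum, by 2.0 kcal/mol.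

The final level changes both functional and basis set. It comes with a barrier in electronic energy above the reactant at its lowest located minimum at M06-2X/def2-TZVP//B3LYP-D3(BJ)/def2-SVP in the gas phase that comes to 29.0 kcal/mol, alongside a reaction energy of 1.6 kcal/mol in electronic energy between the separate, relaxed molecules of the two sides at M06-2X/def2-TZVP//B3LYP-D3(BJ)/def2-SVP in the gas phase. Going from B3LYP-D3(BJ)/def2-SVP to M06-2X/def2-TZVP//B3LYP-D3(BJ)/def2-SVP, in electronic energy in the gas phase, raises the barrier, counted from the reactant at its lowest located minimum, by 5.5 kcal/mol.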